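In the reaction `C[C@H:1]1[CH:4]=[C:6](C2CCC2)[CH2:3][C:7]1=[O:5]>>C/[CH:1]=[CH:4]\[C:6](C1CCC1)=[CH2:3].[C-:7]#[O+:5]` the five-membered ring of the ketone carries a methyl group on C1 and a cyclobutyl group on C6. The step drawn here, read from left to right, is a cheletropic loss of carbon monoxide from a cyclic ketone to a diene. The ring runs from C1 through C4, C6, C3 and C7 and back to C1. The carbonyl carbon C7 stands between C1 and C3 and holds O5 by a double bond. C1 bears the methyl group and one hydrogen, and its other two bonds go to C4 and C7; with these four different substituents it is the stereocentre of the ketone. C3 is a methylene carbon with two hydrogens, bonded to C6 and C7. C4 and C6 are the two ends of the ring double bond: C4 bears one hydrogen and is bonded to C1, and C6 bears the cyclobutyl group and is bonded to C3. Each carbon next to the carbonyl carbon therefore also has an alkene carbon as a neighbour. The two ring bonds of C7 are the ones that break: C1-C7 breaks and C3-C7 breaks, in the same step. No two atoms that were apart become bonded, and every other change is one of bond order between neighbours. C1-C4 rises to a double bond, C6-C3 rises to a double bond, and C4-C6 drops to a single bond. C7-O5 rises to a triple bond in carbon monoxide, which is drawn with a formal negative charge on C7 and a formal positive charge on O5. The new diene is open-chained at the reacting atoms: its C1-C4 double bond is drawn cis, C3 is a terminal methylene end, and the stereocentre at C1 is gone. The bonds of the methyl and cyclobutyl groups are the same on both sides of the reaction. Both barriers count from the reactant at its lowest located minimum, at B3LYP-D3(BJ)/def2-SVP, with geometries and harmonic frequencies of that level, as an ideal gas at 298.15 K and 1 atm; in this class one molecule passes through the saddle point. The Gibbs free energy of activation is the electronic barrier plus the changes in zero-point energy and thermal enthalpy, plus the entropy term, which is minus the temperature times the change in entropy. In electronic energy 57.3 kcal/mol, in free energy 54.2 kcal/mol: this reaction's correction comes to -3.1 kcal/mol. By itself the entropy term is -1.0 kcal/mol: on one molecule's way to the saddle point, translation and nearly all rotation stay as they were. In the 383 reactions counted for this class the median correction is -3.0 kcal/mol, four in five from -3.6 kcal/mol to -2.4 kcal/mol; here it lies inside that range. Taking 3.0 kcal/mol off the electronic barrier of each of these reactions gave the one in free energy to within 0.6 kcal/mol in at least four cases in five: the margin to keep. For this reaction the median correction gives 54.3 kcal/mol, the computed barrier 54.2 kcal/mol: a gap of 0.1 kcal/mol, inside the margin.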